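What does this step do, how high is its barrier, and what margin do I keep on a further step like it?

Start with the drawing, `CC(=O)[C:8]#[N+:6][S-:9].CO[C@H](C)[CH:3]=[O:7]>>CO[C@H](C)[C@H:3]1[C:8](C(C)=O)=[N:6][S:9][O:7]1`: an acetyl group sits on C8 of the nitrile sulfide, and on the aldehyde carbon C3 sit one hydrogen and a carbon that bears a methoxy group and a methyl group.

The step drawn here, read from left to right, is a 1,3-dipolar cycloaddition of a nitrile sulfide to a carbonyl group.

This way round is one of two ways in which these two partners could add; calculation alone does not settle which way such partners take in an experiment.

In the nitrile sulfide, C8, N6 and S9 form an open chain: C8 is triply bonded to N6, and N6 is singly bonded to S9. The formal positive charge stands on N6 and the formal negative charge on S9. In the aldehyde, C3 is doubly bonded to O7. The reacting atoms are the two ends of that chain and the two atoms of the carbonyl group. Two bonds form: C8-C3 joins the two carbons, and S9-O7 joins sulfur to oxygen. C3-O7 drops to a single bond, and C8-N6 is a double bond in the product. The new feature of the product is a five-membered ring of C3, C8, N6, S9 and O7, drawn with no formal charges. C3 is now a stereocentre bearing O7 and C8 beside its hydrogen and its side chain, and S9 now bears N6 and O7.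

In this class two molecules meet at the saddle point; level, geometries and harmonic frequencies: B3LYP-D3(BJ)/def2-SVP; ideal gases, 298.15 K, 1 atm each; barriers count from the separated molecules.

To reach a free energy of activation the electronic barrier is corrected for zero-point energy, for thermal enthalpy and, through minus the temperature times its change, for entropy.

The correction of +15.9 kcal/mol carries this step's electronic barrier, 6.0 kcal/mol, to the barrier in free energy, 21.9 kcal/mol.

By itself the entropy term is +15.3 kcal/mol: two molecules that moved freely are one unit at the saddle point, and that motion is now vibration.

With 52 of the class's steps counted the median correction is +13.8 kcal/mol; four in five range from +12.3 kcal/mol to +15.1 kcal/mol; the step told here lies over that range.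

To estimate a further step of this class, add 13.8 kcal/mol to its electronic barrier and expect to be within 1.5 kcal/mol, as for at least four in five counted steps.

Applied here the rule yields 19.8 kcal/mol, the calculation 21.9 kcal/mol; that leaves 2.1 kcal/mol, which is outside the margin.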